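`C[N@+:8](c1ccco1)([CH2:3][C:1]#[CH:4])[O-:7]>>C[N:8](c1ccco1)[O:7][CH:4]=[C:1]=[CH2:3]`

`C[N@@+:8](c1ccccc1)([CH2:3][C:1]#[CH:4])[O-:7]>>C[N:8](c1ccccc1)[O:7][CH:4]=[C:1]=[CH2:3]`

Read from left to right, both reactions drawn here are of one class: each is a [2,3] shift of propargylamine N-oxides to O-allenyl hydroxylamines.

Both the 2-furyl member and the phenyl member start from the same core: a nitrogen, N8, with four single bonds, a positive formal charge and a methyl group, bonded to the oxygen O7, which bears the negative formal charge. Also on N8 sits a propargyl chain: the methylene carbon C3, then the alkyne carbons C1 and C4, with C4 the terminal one carrying a hydrogen. In both reactions the new bond C4-O7 forms and C3-N8 breaks, in the same step. Along the chain, C4-C1, a triple bond as drawn, becomes a double bond, and C1-C3 rises to a double bond. The one group changed is the ring group on N8. In the 2-furyl member it is a furan ring, bonded through the carbon next to the ring oxygen; in the phenyl member it is a benzene ring. The furan ring has five atoms, the benzene ring six. Either ring stands directly on N8, an atom that loses a bond, and stays on it in the product. Each product has a neutral N8 carrying the methyl group, the ring group and O7, and O7 carries the allene chain C4, C1, C3, with a methylene end at C3.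

Two barriers that lie 1.0 kcal/mol or less apart count as too close to call; both kinds of energy rest on the geometries computed at B3LYP-D3(BJ)/def2-SVP, and the harmonic frequencies are computed there too; the barriers are given at B3LYP-D3(BJ)/def2-SVP, in the gas phase, all of them; either member's barrier starts from the reactant at its lowest located minimum; a zero-point-corrected energy holds the electronic energy and the zero-point energy of the harmonic vibrations. The 2-furyl member comes to a barrier of 10.8 kcal/mol in electronic energy, the phenyl member to one of 12.6 kcal/mol: the 2-furyl member has the lower barrier, by 1.8 kcal/mol. In the zero-point-corrected energy the calculation gives 9.1 kcal/mol for the 2-furyl member and 10.9 kcal/mol for the phenyl member: the 2-furyl member has the lower barrier, by 1.8 kcal/mol. Between electronic energy and the zero-point-corrected energy the two barriers move by -1.7 kcal/mol (the 2-furyl member) and -1.7 kcal/mol (the phenyl member): taken as the phenyl member's barrier less the 2-furyl member's, the gap is +1.8 kcal/mol before the change and after, the same to the tenth. Over 46 counted pairs, made of 36 reactions of this class, the sizes of the moves have these medians: 1.7 kcal/mol for a barrier, 0.1 kcal/mol for a gap; for eight of ten gaps the move is 0.1 kcal/mol or less; of the 18 pairs with a called gap in electronic energy the order is the same in the zero-point-corrected energy for 16, the other way round for none and too close to call for 2; this pair is among those counted. For a further pair of this class, the estimate of the gap in the zero-point-corrected energy is the gap in electronic energy, to within 0.1 kcal/mol in eight cases of ten; a barrier by itself moves by 1.7 kcal/mol in the median, at least twice as far as a gap (0.1 kcal/mol); how true the harmonic treatment is lies outside these numbers. With 0.0 kcal/mol, the move of this pair's gap lies within the allowance of 0.1 kcal/mol; the pair's order holds: the 2-furyl member has the lower barrier in electronic energy and in the zero-point-corrected energy.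

How often such an estimate holds was counted on some computed cases of the class; for further cases it may hold less often.

On the same geometries the more reliable ωB97M-V/def2-TZVP gives electronic barriers of 21.1 kcal/mol for the 2-furyl member and 22.6 kcal/mol for the phenyl member.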